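Student: How does the ring in this molecule come apart, and how high is the climb?

Tutor: Take the drawn step, `N#CC[C:1]1=[C:3](C#N)[C:9](=[O:4])[C:2](=[O:7])[O:5]1>>N#CC[C:1]([C:3](C#N)=[C:9]=[O:4])=[O:5].[C-:2]#[O+:7]`, and look at what sits on the reacting atoms. The ring has five atoms: C1, C3, C9, C2 and O5. C1 carries a cyanomethyl group and C3 carries a cyano group, and these two carbons share the double bond of the ring. C9 bears the carbonyl oxygen O4, and its neighbour C2 bears the carbonyl oxygen O7. C2 is also joined to the ring oxygen O5, and O5 is joined to C1. Two bonds must break, O5-C2 and C2-C9, and both of them end on C2. C2 and O7 leave as carbon monoxide, their double bond rising to a triple bond. C1 keeps O5 as a carbonyl oxygen, the C1-C3 double bond drops to a single bond, and C3 ends up bearing the ketene unit made of C9 and O4. The step drawn here, read from left to right, is a loss of carbon monoxide from a furan-2,3-dione to an alpha-oxoketene.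

Now think as a forecaster did with only these structures in hand. The forecaster judged both breaking bonds to be weak, and it reasoned that the cyano group and the cyanomethyl group should lower the barrier. To the forecaster, the lone pair on O5 would be the push that forms the new carbonyl with C1. The forecaster reasoned that O5-C2 should stretch first and that C2-C9 would rupture as the carbon monoxide departs. It expected a late transition state with the ring essentially opened. It also expected a path in two distinguishable stages through a single saddle point.

Now let us walk along the path from the reactant end. What follows is electronic energy at B3LYP-D3(BJ)/def2-SVP in the gas phase, with each barrier counted from the minimum at the reactant end of the path, wherever nothing else is named. The charges are IAO charges and the bond orders are of Wiberg's kind, in the IAO basis.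

Take O5-C2 and C2-C9 as the two bonds to watch: 2% into the stretch of the path in which the bonds change, the electronic energy at B3LYP-D3(BJ)/def2-SVP in the gas phase stands at 5.1 kcal/mol above the minimum at the reactant end of the path; O5-C2 is 1.52 Å long (bond order 0.80), C2-C9 is 1.59 Å long (0.85).

Where does the transition state lie? 51% of the stretch of the path in which the bonds change lies before the transition state. The blind forecast that the transition state would be late holds: early or late is judged here by the bond orders: on average the two breaking bonds have come 70% of their way at the transition state (early under 40%, late over 60%), which makes it late; the place on the way, in per cent of the stretch, is a second measure.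

How high is the climb? The calculation gives a barrier that comes to 23.9 kcal/mol above the minimum at the reactant end of the path, in electronic energy at ωB97M-V/def2-TZVP//B3LYP-D3(BJ)/def2-SVP in the gas phase. The path itself shows a barrier that comes to 24.9 kcal/mol above the minimum at the reactant end of the path, in electronic energy at B3LYP-D3(BJ)/def2-SVP in the gas phase. The blind forecast of 30.0 kcal/mol for the barrier in electronic energy above the minimum at the reactant end of the path at B3LYP-D3(BJ)/def2-SVP in the gas phase turned out 5.1 kcal/mol too high.

Do O5-C2 and C2-C9 change together or one after the other? The blind forecast that O5-C2 would change before C2-C9 along the path holds: along the path C2-C9 lags behind O5-C2. O5-C2 has made half of its change by 21% of the stretch of the path in which the bonds change, and C2-C9 has made half of its change by 45% of that stretch.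

As for the shape of the path, the blind forecast that the path would run in two stages does not hold: the path runs in one stage.

Then read O5-C2 and C2-C9 again: 74% into the stretch of the path in which the bonds change, the electronic energy at B3LYP-D3(BJ)/def2-SVP in the gas phase stands at 23.5 kcal/mol above the minimum at the reactant end of the path; O5-C2 is 2.39 Å long (bond order 0.09), C2-C9 is 2.42 Å long (0.14).

From the point at 74% of that stretch the energy has 7.3 kcal/mol yet to fall to the minimum at the product end of the path. The step has a 16.2 kcal/mol reaction energy between the minima at the two ends of the path, in electronic energy at B3LYP-D3(BJ)/def2-SVP in the gas phase.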